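In `CC(C)(C)c1ccc[n:3][c:1]1[N:5]=[N+:8]=[N-:7]>>CC(C)(C)c1ccc[n:3]2[c:1]1[n:5][n:8][n:7]2` one bond has to be made, N3-N7, and none has to be broken. Other bonds change their order: C1-N5 gains double-bond character, N5-N8 drops to a single bond in the product's Kekulé form, and the computed order of N8-N7 goes down, though that form still shows it as double. This is a ring closure inside one molecule.

Which atoms carry these labels? N3 is the nitrogen of the pyridine ring. C1 is the ring carbon bonded to N3 on one side and, on the other, to the ring carbon that bears the tert-butyl group. The azide chain hangs on C1: N5 is the nitrogen attached to C1, N8 is the central nitrogen with a formal positive charge, and N7 is the terminal nitrogen with a formal negative charge.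

What ring does the new bond close? Count along the chain from N3: C1, N5, N8, N7, and back to N3. That makes a five-membered ring of four nitrogens and one carbon, a tetrazole ring.

What becomes of the pyridine ring? The six-membered ring stays in the product and shares the C1-N3 edge with the tetrazole ring, so the product is a fused bicycle. N3 now has three ring bonds: to its neighbouring ring carbon, to C1 and to N7. The product is drawn with no formal charges, whereas the azide chain of the reactant bears a positive and a negative one.

Is anything gained or lost elsewhere? One molecule stands on each side, and every atom of the reactant is found in the product. The tert-butyl group and the three ring carbons with hydrogen take no part in the list of changing bonds.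

How high is the path from the azide to this fused ring?

Each number in a solvent rests on single points at the gas-phase geometries, in electronic energy at B3LYP-D3(BJ)/def2-SVP, and is set against the gas phase; the barrier is counted from the minimum at the reactant end of the path; up to 0.5 kcal/mol counts as about the same.

The calculation finds for this ring closure a barrier of 18.3 kcal/mol in the gas phase.

For acetonitrile, the conductor-like model lowers the barrier by 0.6 kcal/mol; SMD lowers it by 1.2 kcal/mol.

For toluene, the conductor-like model lowers the barrier by 0.3 kcal/mol; SMD lowers it by 0.8 kcal/mol: the first counts as about the same as in the gas phase.

Between the two solvents in the conductor-like model the barrier differs by 0.3 kcal/mol, which counts as about the same.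

By charge is meant the IAO charge.

The labelled atoms are the ring nitrogen N3, the ring carbon C1 and the azide nitrogens N5, N8 and N7, and at them N3-N7 forms, the order of C1-N5 goes up and the computed order of N8-N7 goes down.

Signs aside, the labelled atoms bear 0.33 e less charge at the transition state than at the reactant end of the path.

Of every 100 of the 7,221 steps computed alike whose labelled atoms bear over 0.10 e less charge, signs aside, at the transition state, acetonitrile in the conductor-like model lowers the barrier in 31, leaves it about the same in 37 and raises it in 32: this step is one of the 31 with the lower barrier; in SMD acetonitrile lowers this step's barrier.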